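What sits on the reacting atoms? Take the step as drawn and read it atom by atom: `C[B:6](C)[CH2:3]/[CH:5]=[CH:1]/OC(F)(F)F>>C[B:6](C)[C@H:1](OC(F)(F)F)[CH:5]=[CH2:3]`. Start at the boron. B6 carries two methyl groups, and its third bond goes to the methylene carbon C3. C3 is joined to C5, which bears one hydrogen, and C5 is doubly bonded to C1. And what does C1 bear? One hydrogen and, through its oxygen, the trifluoromethoxy group. The reactant is thus a chain of three carbons, C3, C5 and C1, with the dimethylboron group at one end and the trifluoromethoxy group at the other.

Now the right-hand side, `[CH2:3]=[CH:5][C@@H:1](OC(F)(F)F)[B:6](C)C`. Where is the boron? On C1. B6 keeps its two methyl groups, and C1 keeps its hydrogen and its trifluoromethoxy group, so boron and oxygen now stand on one and the same carbon. C1 has four different neighbours there: boron, oxygen, C5 and hydrogen. The product is drawn with a defined configuration at that centre, and the reactant has no such centre. C5 still bears its one hydrogen. C3 no longer bears boron and is now a methylene end, doubly bonded to C5. Neither side carries a formal charge, and no atom enters or leaves, so reactant and product are isomers.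

The step drawn here, read from left to right, is a 1,3-borotropic shift of an allylboron compound.

Which bonds change? One bond forms and one breaks. B6-C1 forms. B6-C3 breaks. Two further bonds, both inside the carbon chain, change their order: C3-C5 rises to a double bond, and C5-C1 drops to a single bond. The bonds from B6 to its two methyl groups stay as drawn, and so does the bond from C1 to the oxygen of the trifluoromethoxy group. The boron therefore passes from one end of the three-carbon chain to the other, across C5. How far have these four bonds come at the saddle point?

Counted from the minimum at the reactant end of the path, the energies are electronic, at B3LYP-D3(BJ)/def2-SVP in the gas phase; how far a bond has come is measured by the share made of its change in Wiberg bond order from end to end of the path. This step's barrier is 15.7 kcal/mol and its reaction energy +0.4 kcal/mol. The saddle point has B6-C1 at 1.78 Å (bond order 0.62) and B6-C3 at 1.88 Å (bond order 0.54). At the saddle point the two forming and breaking bonds have come 55% of their way on the mean; its class, 135 steps computed alike, has a median of 54%, with eight of ten from 49% to 59%: this step lies inside that span. Of these steps the half with a reaction energy of +4.5 kcal/mol or under has its saddle points at a median of 52%, the other half at 54%: 2 points apart, the less uphill half the less far along, but step by step the tie is weak (a correlation of +0.49 between reaction energy and progress; under +0.50): in this class the two halves do not part clearly; this step is of the less uphill half. Its class beside two others computed alike, in the order of their median reaction energies; each gives that median and the median of how far the bonds have come at the saddle points: 66 steps of the kind a 1,3-dipolar cycloaddition of a carbonyl oxide to an alkene: -52.5 kcal/mol, 21%; 450 steps of the kind a 1,3-dipolar cycloaddition of a sulfine (a thiocarbonyl oxide) to an alkene: -32.0 kcal/mol, 37%; this step's own class, 135 steps: +4.5 kcal/mol, 54%. A next step of this step's class has 5 points to allow for around the class's median: eight of ten or more of its steps keep within that. At the more reliable ωB97M-V/def2-TZVP the median reaction energy for the 1,3-dipolar cycloaddition of a sulfine to an alkene would be about -28 kcal/mol in place of -32.0 kcal/mol.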